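`CC/[CH:1]=[N+:2](/C)[CH2-:4].C/[CH:7]=[CH:3]\CO`

The question: reading from the structures, how does this step run from the reactant end of its path to the product end, and what does the calculation find along the way?

The ring in which the bonds change has five atoms, C1, N2, C4, C7 and C3, and the reaction as drawn is `CC/[CH:1]=[N+:2](/C)[CH2-:4].C/[CH:7]=[CH:3]\CO>>CC[C@H:1]1[N:2](C)[CH2:4][C@@H:7](C)[C@H:3]1CO`. Three of these atoms belong to `CC/[CH:1]=[N+:2](/C)[CH2-:4]`: C1 carries an ethyl group and a hydrogen, N2 carries a methyl group and the formal positive charge, and C4 is a methylene end with the formal negative charge. The other two belong to `C/[CH:7]=[CH:3]\CO`: C7 carries a methyl group, and C3 carries the hydroxymethyl group. A double bond joins C1 to N2, another joins C3 to C7, and a single bond joins N2 to C4. As drawn, from left to right, this step is a 1,3-dipolar cycloaddition of an azomethine ylide to an alkene.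

Two bonds form, C1-C3 and C4-C7. C1-N2 drops to a single bond, and C3-C7 drops to a single bond. The structure `CC[C@H:1]1[N:2](C)[CH2:4][C@@H:7](C)[C@H:3]1CO` is drawn with a ring of five atoms. In it the ethyl group stays on C1, the hydroxymethyl group on C3 and the methyl group on C7. The transition state in the calculation is exo, with the methyl group on C7 as the reference group.

Two conventions come in here. For the numbers below, unless something else is named, an energy here is an electronic energy at B3LYP-D3(BJ)/def2-SVP in the gas phase and a barrier is counted from the complex of the two partners. Likewise, the charges are IAO charges and the bond orders are of Wiberg's kind, in the IAO basis.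

The atoms to watch on the way are C1 with C3 and C4 with C7. Once 26% of the stretch of the path in which the bonds change lies behind, the electronic energy at B3LYP-D3(BJ)/def2-SVP in the gas phase has come to 5.9 kcal/mol above the complex of the two partners; C1-C3 measures 2.74 Å (bond order 0.14), C4-C7 measures 2.54 Å (0.17).

Where does the transition state lie? 39% of the stretch of the path in which the bonds change lies before the transition state. How high does it stand? The computed path has a 7.1 kcal/mol barrier in electronic energy above the complex of the two partners at B3LYP-D3(BJ)/def2-SVP in the gas phase. Beside it comes a 7.7 kcal/mol barrier in electronic energy above the complex of the two partners at ωB97M-V/def2-TZVP//B3LYP-D3(BJ)/def2-SVP in the gas phase. How far have the two forming bonds changed there? The two forming bonds have made 28% of their change in bond order at the transition state, on average: by that measure (under 40% early, over 60% late) it is early; where it lies on the way, in per cent of the stretch, is another measure. The path runs in one stage.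

The same atom pairs, C1 with C3 and C4 with C7, come up once more. Once 100% of the stretch of the path in which the bonds change lies behind, the electronic energy at B3LYP-D3(BJ)/def2-SVP in the gas phase has come to 39.5 kcal/mol below the complex of the two partners; C1-C3 measures 1.78 Å (bond order 0.89), C4-C7 measures 1.59 Å (0.95). The path goes on beyond the point at 100% of that stretch: the energy there is still 12.7 kcal/mol above the minimum at the product end of the path. The calculation finds a reaction energy that comes to -52.2 kcal/mol in electronic energy between the minima at the two ends of the path at B3LYP-D3(BJ)/def2-SVP in the gas phase. For steps of this kind the more reliable ωB97M-V/def2-TZVP puts the reaction energy about 9 kcal/mol lower than B3LYP-D3(BJ)/def2-SVP does, which would make it about -61 kcal/mol for this step.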